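`CC(C)CC(C)(C)[S@H+:2][SiH2-:9]>>CC(C)CC(C)(C)[S:2][SiH3:9]`

`CC(C)(c1ccccc1Cl)[S@H+:2][SiH2-:9]>>CC(C)(c1ccccc1Cl)[S:2][SiH3:9]`

One class holds both reactions shown: taken from left to right as drawn, either one is a shift of a hydrogen from sulfur to silicon in the Lewis adduct of a silylene with a single thiol molecule, the second half of the insertion into the S-H bond, computed in the gas phase.

Same in both: the reacting atoms are S2, Si9 and H2, and Si9 is joined to S2 on both sides of each arrow. Left-hand side, for the isobutyl member and the 2-chlorophenyl member alike: S2 carries a formal plus charge and holds H2, while Si9 carries a formal minus charge and has two hydrogens of its own. Right-hand side: both formal charges are gone, S2 has no hydrogen on it, and Si9 has three hydrogens, the former H2 being one of them. Bonds, told once for both: Si9-H2 forms, and S2-H2 breaks.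

The one group that is changed sits on the carbon bound to S2, a carbon that also has two methyl groups. In the isobutyl member that group is isobutyl, attached through its methylene carbon. In the 2-chlorophenyl member it is a benzene ring attached through a ring carbon, with the chlorine on the neighbouring ring carbon. On each side of the arrow the group stands in that same place, on the atom next to S2, one atom removed from the atoms whose bonds change.

Lower means more negative or less positive, and a lower member is named only where the two differ by more than 1.0 kcal/mol; gas phase and electronic energy are common to the four reaction energies; at neither level is a structure relaxed again: reactants and products stand as optimised at B3LYP-D3(BJ)/def2-SVP; one definition serves both members: right-hand side less left-hand side, taken between the reactant and the product, each at its lowest located minimum. At M06-2X/def2-TZVP the isobutyl member shows a reaction energy of -43.0 kcal/mol, the 2-chlorophenyl member one of -44.3 kcal/mol; the two differ by 1.3 kcal/mol, with the 2-chlorophenyl member the lower. For the reaction energy at ωB97M-V/def2-TZVP the calculation returns -42.6 kcal/mol for the isobutyl member and -43.6 kcal/mol for the 2-chlorophenyl member; with a difference of 1.0 kcal/mol no lower member is named. The difference, the 2-chlorophenyl member's reaction energy less the isobutyl member's, is itself a reaction energy: that of a formal exchange, the 2-chlorophenyl member's reaction run forwards and the isobutyl member's run backwards. From M06-2X/def2-TZVP to ωB97M-V/def2-TZVP, +0.4 kcal/mol is the shift of the isobutyl member's reaction energy and +0.7 kcal/mol that of the 2-chlorophenyl member's; the difference reads -1.3 kcal/mol at M06-2X/def2-TZVP and -1.0 kcal/mol at ωB97M-V/def2-TZVP and so changes by 0.3 kcal/mol. Within the class (123 counted pairs from 117 reactions), a reaction energy shifts by 0.6 kcal/mol in the median, a difference by 0.1 kcal/mol (sizes only); eight in ten differences change by 0.3 kcal/mol at most; a lower member is named at M06-2X/def2-TZVP in 66 pairs; at ωB97M-V/def2-TZVP that member stays lower in 60, gives way in none, and the call is too close in 6; this pair is one of the pairs counted for the class. If a further pair from the class is to be judged, no correction is applied: the difference at M06-2X/def2-TZVP is taken over at ωB97M-V/def2-TZVP, and eight times out of ten that misses by 0.3 kcal/mol or less; in 60 of the 66 ranked pairs the lower member stays the same; one reaction energy alone shifts by 0.6 kcal/mol in the median, at least double the 0.1 kcal/mol of a difference; agreement between the two settings is counted; the accuracy of either level is a separate matter. Carried over unchanged, this pair's difference would be off by 0.3 kcal/mol, within the 0.3 kcal/mol allowed; and a ranking is possible at M06-2X/def2-TZVP (the 2-chlorophenyl member lower) but not at ωB97M-V/def2-TZVP.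

How often such an estimate holds was counted on some computed cases of the class; for further cases it may hold less often.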